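In the step as drawn, `C[C:3](C)=[N:6]N[C:2](=O)[OH:1]>>C[C:3](C)([N:6]1N[C:2]1=O)[OH:1]`, two methyl groups sit on C3, and C2 carries the hydroxyl oxygen O1 and a carbonyl oxygen. What changes in this step is this: a carbon-nitrogen bond forms, a carbon-oxygen bond forms, a carbon-oxygen bond breaks and a carbon-nitrogen double bond becomes a single bond; the class of this step holds steps that start from one molecule, taken from a public data set and computed anew, that share one pattern of such changes with it. Of a structure only the changing bonds, and which of them have an atom in common, decide on membership; 9 non-hydrogen atoms is the largest member's size. The reactant is a single open chain: C3 is doubly bonded to N6, N6 is singly bonded to an unlabelled nitrogen that bears a hydrogen, and that nitrogen is bonded to C2. The product is an isomer of it, made of the same atoms. N6 and C2 are both bonded to the unlabelled nitrogen, so the new bond C2-N6 closes a ring. C2-O1 breaks and C3-O1 forms, which moves the hydroxyl group from C2 to C3, and C3-N6 drops to a single bond. At the saddle point the reacting atoms C2, N6, C3 and O1 form a ring of four atoms. What is new in the product is a three-membered ring of N6, C2 and the unlabelled nitrogen, with C2 as its carbonyl carbon. N6 now has three single bonds, to C3, C2 and the unlabelled nitrogen, and C3, outside the ring, bears the two methyl groups and the hydroxyl group. Counted from the minimum at the reactant end of the path: electronic energies, gas phase, geometries from B3LYP-D3(BJ)/def2-SVP throughout. Between M06-2X/def2-TZVP and ωB97M-V/def2-TZVP this step's barrier moves by -2.9 kcal/mol: from 75.3 kcal/mol to 72.4 kcal/mol. Its class, 74 steps computed alike, has a median of -2.6 kcal/mol for that change, with eight of ten from -3.7 kcal/mol to -1.8 kcal/mol: this step lies inside that span. Take the barrier at M06-2X/def2-TZVP of a next step computed alike and add the median of its class; the barrier at ωB97M-V/def2-TZVP should lie within 1.1 kcal/mol of that: eight of ten or more of the counted steps lay inside. If nothing is added, this step's barrier at M06-2X/def2-TZVP is 2.9 kcal/mol off the one at ωB97M-V/def2-TZVP; once the median is added the distance is 0.3 kcal/mol (the sum: 72.7 kcal/mol): within the allowance. This step belongs to the 74 steps counted.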